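Looking at `CCO[CH2:9][C:7](=O)[CH:3]=[N+:4]=[N-:2]`, the forecaster thought at once of a diazoketone that would shed nitrogen and rearrange. In the drawn reaction, `CCO[CH2:9][C:7](=O)[CH:3]=[N+:4]=[N-:2]>>CCO[CH2:9][CH:3]=[C:7]=O.[N:4]#[N:2]`, C3-N4 breaks, C9-C7 breaks and C9-C3 forms, so the ethoxymethyl carbon C9 moves from the carbonyl carbon C7 to the diazo carbon C3 and leaves the ketene `CCOCC=C=O` beside `N#N`.

The forecaster reasoned that the diazo group is stabilised by the neighbouring carbonyl, so that breaking the bond to nitrogen should cost real energy. It reasoned that the ether oxygen next to C9 could support the bridging carbon, so that this group should migrate more readily than a plain alkyl group. From these two thoughts the forecaster guessed its barrier. For the geometry, the forecaster expected nitrogen loss to run ahead of the migration. It pictured the old bond from C9 to C7 as only somewhat stretched from a normal single bond, and it pictured the new bond from C9 to C3 as still long. The forecaster argued that the skeleton would still look like the diazoketone and that the step should release much energy, so it expected an early transition state.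

Now to the optimised saddle point, starting with the bond that C9 gives up. At the outset the structure has a C9-C7 distance of 1.54 Å at the reactant end of the path, and the stretch at the top of the path comes to a C9-C7 distance of 1.64 Å at the transition state. The forecast of 1.62 Å for C9-C7 came out 0.02 Å too short, which counts as a hit. The contact that C9 is reaching for is the next thing to look at, and the calculation finds a C9-C3 distance of 2.26 Å. For this contact, the forecast of 2.10 Å for C9-C3 came out 0.16 Å too short. The bond to nitrogen goes from a C3-N4 distance of 1.31 Å at the reactant end of the path to a C3-N4 distance of 2.05 Å at the transition state. The saddle point carries a single imaginary frequency of 367i cm-1, and of the stretching of the three forming and breaking bonds in the imaginary mode, C3-N4 makes up 79%.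

How far has each bond come? A word on terms: by bond order is meant the Wiberg bond order in the IAO basis, by charge the IAO charge, at B3LYP-D3(BJ)/def2-SVP. On that measure C3-N4 stands at 79% of its change in bond order at the transition state. For the two bonds at the migrating carbon, C9-C7 stands at 23% of its change in bond order, and C9-C3 stands at 16% of its change in bond order. Over the set, the three forming and breaking bonds have made 39% of their change in bond order on average. As to where the saddle point lies on the path, the blind forecast that the transition state would be early holds: this is an early transition state.

What remains is the height of the climb and what the step gives back. On conventions, what follows is electronic energy at B3LYP-D3(BJ)/def2-TZVP on geometries from B3LYP-D3(BJ)/def2-SVP in the gas phase wherever nothing else is named, with each barrier counted from the reactant at its lowest located minimum. The products come out with a -28.5 kcal/mol reaction energy in electronic energy between the separate, relaxed molecules of the two sides at B3LYP-D3(BJ)/def2-TZVP//B3LYP-D3(BJ)/def2-SVP in the gas phase. A surrounding medium was tried as well: going from the gas phase to the SMD (solvation model based on density) continuum model of acetonitrile at B3LYP-D3(BJ)/def2-SVP, in electronic energy, moves the barrier, counted from the reactant at its lowest located minimum, by 0.6 kcal/mol, which counts as about the same. For the climb itself the computed result is a barrier of 40.2 kcal/mol in electronic energy above the reactant at its lowest located minimum at B3LYP-D3(BJ)/def2-TZVP//B3LYP-D3(BJ)/def2-SVP in the gas phase. The blind forecast of 27.0 kcal/mol for the barrier in electronic energy above the reactant at its lowest located minimum at B3LYP-D3(BJ)/def2-TZVP//B3LYP-D3(BJ)/def2-SVP in the gas phase came out 13.2 kcal/mol too low.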